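In `C(n1cc(CO)nn1)[C@@H]1Cc2cc([CH:8]=[O:5])ccc2O1.Cc1cc(cc(C)c1N1[C:2]N2C(=N1)CCC2)C.CO>>n1(cc(nn1)CO)C[C@H]1Oc2c(C1)cc([C@H:8]([c:2]1[n+](nc3n1CCC3)-c1c(cc(cc1C)C)C)[O-:5])cc2.CO`, C8 is a formyl carbon, double-bonded to O5 and joined to an aryl ring. C2 is the carbene carbon of the mesityltriazolylidene. It is bonded to two ring nitrogens, and one of these carries the mesityl group.

Which bonds change? C8-C2 forms, and O5-C8 falls to a single bond. In the product O5 bears a negative formal charge, and the nitrogen carrying the mesityl group bears a positive one. The methanol stands unchanged on both sides. The drawing shows an addition of an N-heterocyclic carbene to an aldehyde, with methanol beside the oxygen.

What would hold the step back? From the structures one would expect the carbene lone pair to attack the carbonyl carbon readily. The forecaster reasoned that charge separation would cost energy in the gas phase, with only the nearby methanol to help the developing alkoxide. The aryl ring should lose its conjugation with the aldehyde, and the ring oxygen para to the formyl group should make C8 slightly less electrophilic. The mesityl group beside C2 should hinder the approach of the aryl-bearing C8. The forecaster concluded that the high nucleophilicity of the carbene would offset the charge separation and the hindrance. The forecaster expected a moderately late transition state, since the alkoxide would gain stabilisation only near the adduct.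

What does the transition state look like? Bond orders are Wiberg values, by GFN2-xTB. The optimised structure shows C8-C2 at 2.09 Å at the transition state. The product side shows a C8-C2 distance of 1.52 Å at the product end. The blind forecast of 1.95 Å for C8-C2 at the saddle ended up 0.14 Å too short. The saddle point carries C8-C2 with a bond order of 0.36, beside O5-C8 with a bond order of 1.57.

How high is the barrier? Energies are gas-phase electronic energy, counted from the path's first minimum; in that minimum the molecules form one complex. The energies and coordinates were obtained with OrbMol v2, which is a neural network potential. The potential was fitted to ωB97M-V/def2-TZVPD. Every electronic energy carries a correction from a small network trained on like steps at the potential's target DFT level. The calculation arrives at an activation barrier of 5.2 kcal/mol. The blind guess of 11.0 kcal/mol for the barrier proved 5.8 kcal/mol too high. A single arrangement and conformer of the partners was followed, and a lower one may exist.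

Where does the step finish? This step carries an energy of reaction of -7.6 kcal/mol, from one end of the path to the other, with the products still together as one complex. The drawing leaves out a hydrogen bond from a hydroxyl hydrogen of the methanol to O5, present at all three points.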